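Look at the structures with me, and begin where the forecaster began. The reactant is `COC(N)C(C)(C)C#N`, and with labels on the reacting atoms it reads `C[O:5][CH:4](N)[C:1](C)(C)[C:6]#N`. The forecaster thought at once of a methoxy oxygen that would move from one carbon to another across a ring of four atoms. What has to happen? O5 is bonded to C4, the carbon that also carries the amino group. C4 is bonded to C1, which carries two methyl groups and the cyano carbon C6. The products are `C[C:1](C)=[CH:4]N` and `C[O:5][C:6]#N`. So O5-C6 forms, C1-C6 breaks, C4-O5 breaks, and C1-C4 rises to a double bond.

How costly should that be? The forecaster reasoned that a shift through four centres would have poor orbital overlap, so it expected a costly climb. The forecaster argued that the amino group on C4 would support positive character there, and that this should ease the departure of the oxygen. It reasoned that the cyano carbon would be a reluctant partner for the oxygen lone pair. The forecaster judged that the step would trade a strong carbon-carbon bond for a weaker bond to oxygen, so the step should cost energy overall. From an energy-consuming step with poor overlap the forecaster inferred that the transition state would be late. The forecaster pictured C4-O5 as stretched a long way there, and it expected O5-C6 to be closer to bonding distance than C4-O5.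

Now to the calculation, and geometry comes before energy. Where are the atoms at the saddle point? They form a ring of four, made of O5, C4, C1 and C6, and the motion across the top has a single imaginary frequency of 382i cm-1. Take the departing oxygen as your starting point. The optimised reactant has C4-O5 measuring 1.42 Å at the reactant end of the path. At the top of the path you find C4-O5 measuring 2.10 Å at the transition state. The forecast of 2.10 Å for C4-O5 was exactly right, which counts as a hit.

What about the new bond to the cyano carbon? The saddle point shows O5-C6 measuring 1.57 Å, and the path ends with O5-C6 measuring 1.28 Å at the product end of the path. On that distance, the blind forecast of 1.90 Å for O5-C6 at the transition state was 0.33 Å too long.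

The third bond is C1-C6. It starts as C1-C6 measuring 1.47 Å at the reactant end of the path, and the saddle point has C1-C6 measuring 1.57 Å at the transition state.

How high is the top? One convention is needed here: energies are given in electronic energy at ωB97M-V/def2-TZVP//B3LYP-D3(BJ)/def2-SVP in the gas phase, unless something else is named, and a barrier is counted from the minimum at the reactant end of the path. The climb from `COC(N)C(C)(C)C#N` comes out as a barrier in electronic energy above the minimum at the reactant end of the path at ωB97M-V/def2-TZVP//B3LYP-D3(BJ)/def2-SVP in the gas phase that comes to 62.8 kcal/mol. The blind forecast of 52.0 kcal/mol for the barrier in electronic energy above the minimum at the reactant end of the path at ωB97M-V/def2-TZVP//B3LYP-D3(BJ)/def2-SVP in the gas phase was 10.8 kcal/mol too low. The whole step has a reaction energy in electronic energy between the minima at the two ends of the path at ωB97M-V/def2-TZVP//B3LYP-D3(BJ)/def2-SVP in the gas phase that comes to 30.5 kcal/mol.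

How far has each bond come when the top is reached? You need to know what is being counted: charges are IAO charges and bond orders are Wiberg bond orders in the IAO basis, at B3LYP-D3(BJ)/def2-SVP. For the bond to the amino-bearing carbon, C4-O5 stands at 71% of its change in bond order at the transition state. For the new bond, O5-C6 stands at 54% of its change in bond order. For the carbon-carbon bond, C1-C6 stands at 19% of its change in bond order. Put two of these side by side and at the transition state, C1-C6 is less advanced than C4-O5; likewise at the transition state, O5-C6 is further along than C1-C6. Does the path split into separate phases? In the computed path, along the path the bonds change in one stage. Which bonds carry the motion over the top? In that vibration O5-C6 makes up 51% of the stretching of the three forming and breaking bonds in the imaginary mode, and C4-O5 makes up 39% of the stretching of the three forming and breaking bonds in the imaginary mode. Across the three bonds, on average the three forming and breaking bonds stand at 48% of their change in bond order at the transition state. That brings you to the place of the saddle point along the path: the blind forecast that the transition state would be late does not hold: the transition state is central.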